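Which bonds have to be made and broken in `COc1ccc(-[c:9]2[n:6][s:2][c:4](=O)[o:5]2)cc1>>COc1ccc([C:9]#[N+:6][S-:2])cc1.O=[C:4]=[O:5]`? C9-O5 breaks and S2-C4 breaks. No bond forms between atoms that stand apart in the reactant. What has to be made is bond order, at C9-N6 and at C4-O5.

What surrounds these bonds in the reactant? The molecule `COc1ccc(-[c:9]2[n:6][s:2][c:4](=O)[o:5]2)cc1` carries a five-membered ring of C9, N6, S2, C4 and O5. C9 bears the aryl group, and the para position of that aryl group holds the methoxy group. N6 is joined to C9 and to S2. C4 is joined to S2 and to O5, and it also holds a carbonyl oxygen outside the ring. O5 links C4 back to C9.

How does the ring come apart? The two bonds that break stand on opposite sides of the ring, and cutting both of them gives two fragments. One fragment holds C4, O5 and the carbonyl oxygen. The other holds C9, N6 and S2, with the aryl group still on C9.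

What does each fragment become? The first is `O=[C:4]=[O:5]`, and C4-O5 rises to a double bond. The second is `COc1ccc([C:9]#[N+:6][S-:2])cc1`, an open chain that runs from the aryl group through C9 and N6 to S2. There C9-N6 is drawn as a triple bond, N6 bears a formal positive charge and S2 bears a formal negative charge. The nitrogen-sulfur bond stays in place, and S2 ends with N6 as its sole neighbour. The aryl group and its methoxy group are drawn alike on both sides, and one molecule has become two.

How high is the saddle point between these two ends?

Each number in a solvent rests on single points at the gas-phase geometries, in electronic energy at B3LYP-D3(BJ)/def2-SVP, and is set against the gas phase; the barrier is counted from the minimum at the reactant end of the path; up to 0.5 kcal/mol counts as about the same. The calculation gives the fragmentation a barrier of 33.3 kcal/mol in the gas phase.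

For acetonitrile, the conductor-like model lowers the barrier by 2.0 kcal/mol; SMD lowers it by 2.3 kcal/mol. For toluene, the conductor-like model lowers the barrier by 1.0 kcal/mol; SMD lowers it by 1.2 kcal/mol. In the conductor-like model the barrier comes out 1.0 kcal/mol lower in acetonitrile than in toluene.

The charges are IAO charges. The labelled atoms are the ring atoms as drawn, C9, N6, S2, C4 and O5: at them C9-O5 and S2-C4 break, C4-O5 rises to a double bond, and C9-N6 is drawn as a triple bond in the product. Signs aside, the labelled atoms bear 0.21 e less charge at the transition state than at the reactant end of the path. Of every 100 steps computed alike whose labelled atoms bear over 0.10 e less charge, signs aside, at the transition state, acetonitrile in the conductor-like model lowers the barrier in 31, leaves it about the same in 36 and raises it in 33: this step is one of the 31 with the lower barrier; in SMD acetonitrile lowers this step's barrier. B3LYP-D3(BJ)/def2-SVP puts this step's gas-phase barrier too low: on the same geometries ωB97M-V/def2-TZVP gives 40.4 kcal/mol.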